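`O=c1o[cH:3][cH:5][cH:6][c:4]1F.c1coc([C:8]#[CH:1])c1`

Bonds made and broken, by label: C4-C1 and C3-C8 are the new ones in `O=c1o[cH:3][cH:5][cH:6][c:4]1F.c1coc([C:8]#[CH:1])c1>>O=C1O[C@H:3]2[CH:5]=[CH:6][C@:4]1(F)[CH:1]=[C:8]2c1ccco1`. The step drawn here, read from left to right, is a Diels-Alder reaction of a 2-pyrone with an alkyne.

On the left stands `O=c1o[cH:3][cH:5][cH:6][c:4]1F`, the pyrone: a six-membered ring of the carbonyl carbon, the ring oxygen, C3, C5, C6 and C4. C3 is bonded to the ring oxygen and carries a hydrogen. C4 is bonded to the carbonyl carbon and carries the fluorine. The partner is `[CH:1]#[C:8]c1ccco1`, an alkyne on a furan ring: C1 is the terminal carbon and carries a hydrogen, and C8 is bonded to the furan carbon next to the furan oxygen.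

The new bonds pair the fluorine-bearing C4 with the terminal C1, and the oxygen-bearing C3 with the furan-bearing C8. On the breaking side the list is empty: every pair of atoms bonded on the left is still bonded on the right. C6-C5 rises to a double bond. C4-C6 drops to a single bond, and C5-C3 drops to a single bond. C1-C8, a triple bond in the alkyne, is a double bond in the product.

The product `O=C1O[C@H:3]2[CH:5]=[CH:6][C@:4]1(F)[CH:1]=[C:8]2c1ccco1` is one molecule with three two-atom bridges between C3 and C4: C5 and C6, C1 and C8, and the ring oxygen with the carbonyl carbon. C3, C5, C6, C4, C1 and C8 make up a new six-membered ring. C3 has bonds to the ring oxygen, C5, C8 and its hydrogen; C4 has bonds to the carbonyl carbon, C6, C1 and the fluorine. Each of the two is drawn with a defined configuration.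

Each reaction energy is taken between the separate, relaxed molecules of the two sides; the two levels differ in how the energy is computed, not in the structures: the geometries are those of B3LYP-D3(BJ)/def2-SVP; all energies are electronic energies in the gas phase. This step's reaction energy reads -40.5 kcal/mol at B3LYP-D3(BJ)/def2-SVP and -43.2 kcal/mol at ωB97M-V/def2-TZVP, a shift of -2.7 kcal/mol. Among the 389 steps counted for this class, shifts run from -3.2 kcal/mol to -1.2 kcal/mol in eight cases of ten, with a median of -2.1 kcal/mol; this step is among those counted and lies inside that span. On a further step of the class, the estimate of the reaction energy at ωB97M-V/def2-TZVP is the value at B3LYP-D3(BJ)/def2-SVP less 2.1 kcal/mol, allowing 1.1 kcal/mol, that span's farthest reach from its median; such a margin covers the move from one level to the other and says nothing of the error left at the second. Applied to this step, the rule turns -40.5 kcal/mol into -42.6 kcal/mol (less 2.1 kcal/mol); the calculation at ωB97M-V/def2-TZVP has -43.2 kcal/mol, 0.6 kcal/mol away, inside the margin.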